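The question: how high is the barrier of the step `C[C@:1](c1c(F)c(F)c(F)c(F)c1F)([CH2:5][CH:4]=[CH2:7])[CH:2]=[CH2:8]>>C/[C:1](c1c(F)c(F)c(F)c(F)c1F)=[CH:2]/[CH2:8][CH2:7][CH:4]=[CH2:5]`, and how far does that number differ from level to level on one set of structures?

C1 is a quaternary carbon. It carries a methyl group, a pentafluorophenyl ring, a vinyl group made of C2 and C8, and an allyl group that runs from C5 through C4 to C7. C7 and C8 are both terminal methylene ends. Read along the drawing, C8, C2, C1, C5, C4 and C7 make one chain of six carbons, with the methyl group and the pentafluorophenyl ring both on C1. In the product, C7-C8 is the new bond and C1-C5 is lost. C4-C5 rises to a double bond, and C1-C2 rises to a double bond. C7-C4 drops to a single bond, and C2-C8 drops to a single bond.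

As drawn, from left to right, this step is a Cope rearrangement.

The saddle point and the minima on both sides were optimised at B3LYP-D3(BJ)/def2-SVP in gas phase, and every other level is a single point on those structures. At the saddle point the reacting atoms form a ring of six atoms, in a boat shape. How high is the barrier at the level of the geometry? What do the other levels give for these same structures, and how far does each lie from the first value?

Energies are given in electronic energy at B3LYP-D3(BJ)/def2-SVP in the gas phase and a barrier is counted from the reactant at its lowest located minimum, unless something else is named. The level of the geometry itself yields a barrier that comes to 35.8 kcal/mol in electronic energy above the reactant at its lowest located minimum at B3LYP-D3(BJ)/def2-SVP in the gas phase. The first single point gives a barrier that comes to 37.4 kcal/mol in electronic energy above the reactant at its lowest located minimum at B3LYP/def2-SVP//B3LYP-D3(BJ)/def2-SVP in the gas phase. Next stands a barrier that comes to 42.8 kcal/mol in electronic energy above the reactant at its lowest located minimum at M06-2X/6-31G(d)//B3LYP-D3(BJ)/def2-SVP in the gas phase. The same functional with the triple-zeta basis set gives a barrier that comes to 42.6 kcal/mol in electronic energy above the reactant at its lowest located minimum at M06-2X/def2-TZVP//B3LYP-D3(BJ)/def2-SVP in the gas phase. A further single point yields a barrier that comes to 38.7 kcal/mol in electronic energy above the reactant at its lowest located minimum at PBE0-D3(BJ)/def2-TZVP//B3LYP-D3(BJ)/def2-SVP in the gas phase. The series closes with a barrier that comes to 45.4 kcal/mol in electronic energy above the reactant at its lowest located minimum at ωB97X-D/def2-SVP//B3LYP-D3(BJ)/def2-SVP in the gas phase.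

The product side has its own set of numbers. The level of the geometry yields a reaction energy that comes to -10.6 kcal/mol in electronic energy between the reactant and the product, each at its lowest located minimum at B3LYP-D3(BJ)/def2-SVP in the gas phase. The first single point gives a reaction energy that comes to -11.8 kcal/mol in electronic energy between the reactant and the product, each at its lowest located minimum at B3LYP/def2-SVP//B3LYP-D3(BJ)/def2-SVP in the gas phase. Next stands a reaction energy that comes to -8.6 kcal/mol in electronic energy between the reactant and the product, each at its lowest located minimum at M06-2X/6-31G(d)//B3LYP-D3(BJ)/def2-SVP in the gas phase, and beside it a reaction energy that comes to -8.7 kcal/mol in electronic energy between the reactant and the product, each at its lowest located minimum at M06-2X/def2-TZVP//B3LYP-D3(BJ)/def2-SVP in the gas phase. A further single point yields a reaction energy that comes to -10.5 kcal/mol in electronic energy between the reactant and the product, each at its lowest located minimum at PBE0-D3(BJ)/def2-TZVP//B3LYP-D3(BJ)/def2-SVP in the gas phase. The series closes with a reaction energy that comes to -10.7 kcal/mol in electronic energy between the reactant and the product, each at its lowest located minimum at ωB97X-D/def2-SVP//B3LYP-D3(BJ)/def2-SVP in the gas phase.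

Now the shifts in the barrier, each counted against the level of the geometry and taken in the same sequence. At B3LYP-D3(BJ)/def2-SVP, in electronic energy, the D3(BJ) dispersion term lowers the barrier, counted from the reactant at its lowest located minimum, by 1.6 kcal/mol. Going from B3LYP-D3(BJ)/def2-SVP to M06-2X/6-31G(d)//B3LYP-D3(BJ)/def2-SVP, in electronic energy in the gas phase, raises the barrier, counted from the reactant at its lowest located minimum, by 7.0 kcal/mol. With the triple-zeta basis set, going from B3LYP-D3(BJ)/def2-SVP to M06-2X/def2-TZVP//B3LYP-D3(BJ)/def2-SVP, in electronic energy in the gas phase, raises the barrier, counted from the reactant at its lowest located minimum, by 6.8 kcal/mol. For the next single point, going from B3LYP-D3(BJ)/def2-SVP to PBE0-D3(BJ)/def2-TZVP//B3LYP-D3(BJ)/def2-SVP, in electronic energy in the gas phase, raises the barrier, counted from the reactant at its lowest located minimum, by 2.9 kcal/mol. For the final one, going from B3LYP-D3(BJ)/def2-SVP to ωB97X-D/def2-SVP//B3LYP-D3(BJ)/def2-SVP, in electronic energy in the gas phase, raises the barrier, counted from the reactant at its lowest located minimum, by 9.6 kcal/mol.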